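The step to discuss is `O=[N+]([O-])c1cccc([N:1]=[N+:8]=[N-:2])c1.N#C/[CH:9]=[CH:6]\C#N>>N#C[C@H:9]1[N:1](c2cccc([N+](=O)[O-])c2)[N:8]=[N:2][C@H:6]1C#N`. N1 of the azide carries an aryl ring, and that ring bears a nitro group in the meta position. N8 stands between N1 and the terminal N2. On the other partner, C9 and C6 each carry one cyano group and one hydrogen, and the two cyano groups stand cis as drawn.

As drawn, from left to right, this step is a 1,3-dipolar cycloaddition of an azide to an alkene.

Two bonds form, N1-C9 and N2-C6. C9-C6 drops to a single bond, and so does N1-N8. The product is a ring of five atoms.

From these structures one would expect the two cyano groups to make the alkene strongly electron-poor and to lower its empty orbital. The forecaster reasoned that the nitro group should work against this through the azide. It judged that the cyano groups should still activate the step on balance. For the reaction energy, the forecaster argued that trading two pi bonds for two new sigma bonds should be strongly favourable. It reasoned that lost conjugation and the bending of the linear azide should offset that gain.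

The next question is how high the saddle point stands. The setting, unless another is named: electronic energy, ωB97M-V/def2-TZVP//B3LYP-D3(BJ)/def2-SVP, the gas phase, with a barrier measured from the separated molecules. For this step the calculation gives a 19.7 kcal/mol barrier at ωB97M-V/def2-TZVP//B3LYP-D3(BJ)/def2-SVP in the gas phase, in electronic energy, above the separated molecules. The blind forecast of 19.0 kcal/mol for the barrier in electronic energy above the separated molecules at ωB97M-V/def2-TZVP//B3LYP-D3(BJ)/def2-SVP in the gas phase lies 0.7 kcal/mol under the calculated value and counts as a hit.

A second starting point lies at the reactant end of the path, where the two partners form a complex. Counted from there, the calculation gives a 27.2 kcal/mol barrier at ωB97M-V/def2-TZVP//B3LYP-D3(BJ)/def2-SVP in the gas phase, in electronic energy, above the complex of the two partners. The two zeros can also be compared at the level that produced the geometries. Counted from the complex of the two partners the barrier in electronic energy at B3LYP-D3(BJ)/def2-SVP in the gas phase is 9.4 kcal/mol higher than counted from the separated molecules. The depth of the complex is no sharp number here: in a double-zeta basis close partners borrow each other's basis functions, and that lowers both the complex and the transition state by a few kcal/mol against the separated molecules.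

The level of theory is the next thing to vary, with the structures held fixed. One set of structures, the saddle point and the minima on both sides as optimised at B3LYP-D3(BJ)/def2-SVP, gives a barrier in electronic energy above the separated molecules in the gas phase of 15.1 kcal/mol at B3LYP-D3(BJ)/def2-SVP, 21.7 kcal/mol at B3LYP/6-31G(d), 18.9 kcal/mol at M06-2X/6-311+G(d,p), 18.4 kcal/mol at ωB97X-D/def2-SVP and 19.7 kcal/mol at ωB97M-V/def2-TZVP. Against the level of the geometries, in electronic energy in the gas phase, the change from B3LYP-D3(BJ)/def2-SVP to B3LYP/6-31G(d)//B3LYP-D3(BJ)/def2-SVP raises the barrier, counted from the separated molecules, by 6.6 kcal/mol. The second replacement also moves the number: in electronic energy in the gas phase, the change from B3LYP-D3(BJ)/def2-SVP to M06-2X/6-311+G(d,p)//B3LYP-D3(BJ)/def2-SVP raises the barrier, counted from the separated molecules, by 3.8 kcal/mol. For the third, in electronic energy in the gas phase, the change from B3LYP-D3(BJ)/def2-SVP to ωB97X-D/def2-SVP//B3LYP-D3(BJ)/def2-SVP raises the barrier, counted from the separated molecules, by 3.3 kcal/mol.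

Continuum media come last. Going from the gas phase to a conductor-like polarizable continuum model of acetonitrile at B3LYP-D3(BJ)/def2-SVP, in electronic energy, moves the barrier, counted from the separated molecules, by 0.4 kcal/mol: the two values count as about the same, and going from the gas phase to the SMD (solvation model based on density) continuum model of acetonitrile at B3LYP-D3(BJ)/def2-SVP, in electronic energy, lowers the barrier, counted from the separated molecules, by 1.3 kcal/mol. Going from the gas phase to a conductor-like polarizable continuum model of toluene at B3LYP-D3(BJ)/def2-SVP, in electronic energy, moves the barrier, counted from the separated molecules, by 0.1 kcal/mol: the two values count as about the same, and going from the gas phase to the SMD (solvation model based on density) continuum model of toluene at B3LYP-D3(BJ)/def2-SVP, in electronic energy, moves the barrier, counted from the separated molecules, by 0.3 kcal/mol: the two values count as about the same.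

The path leads on to the product. The step ends on a reaction energy of -11.5 kcal/mol at ωB97M-V/def2-TZVP//B3LYP-D3(BJ)/def2-SVP in the gas phase, in electronic energy, between the minima at the two ends of the path. The same path shows a reaction energy of -4.8 kcal/mol at B3LYP-D3(BJ)/def2-SVP in the gas phase, in electronic energy, between the minima at the two ends of the path. The calculation also finds a reaction energy of -19.5 kcal/mol at ωB97M-V/def2-TZVP//B3LYP-D3(BJ)/def2-SVP in the gas phase, in electronic energy, between the separate, relaxed molecules of the two sides. The blind forecast of -30.0 kcal/mol for the reaction energy in electronic energy between the separate, relaxed molecules of the two sides at ωB97M-V/def2-TZVP//B3LYP-D3(BJ)/def2-SVP in the gas phase lies 10.5 kcal/mol under the calculated value.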